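`C[CH:5]([NH:1][CH:3]=[O:7])[CH3:4]`

Six atoms carry the whole change: N1, C3, O7, H4, C4 and C5. At the saddle point the reacting atoms form a ring of six atoms. The step is `C[CH:5]([NH:1][CH:3]=[O:7])[CH3:4]>>C[CH:5]=[CH2:4].[H]/[N:1]=[CH:3]/[OH:7]`.

What does the starting molecule offer? In `C[CH:5]([NH:1][CH:3]=[O:7])[CH3:4]` the nitrogen N1 sits between the formyl carbon C3 and the carbon C5 of the isopropyl group. C5 bears the methyl carbon C4, and H4 is one of the hydrogens on C4. O7 is the carbonyl oxygen on C3.

Which bonds must change? O7-H4 forms. C4-H4 breaks, and C5-N1 breaks as well. C4-C5 rises to a double bond, N1-C3 rises to a double bond, and C3-O7 drops to a single bond. Two fragments are left: the alkene `[CH2:4]=[CH:5]C` and the hydroxy imine `[H]/[N:1]=[CH:3]/[OH:7]`, which holds N1, C3, O7 and H4.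

Where do the structures come from? The saddle point and the minima on both sides of it were optimised at B3LYP-D3(BJ)/def2-SVP in the gas phase. Every other level enters as a single point on those geometries.

How is the energy counted? Throughout, energies are given in electronic energy at B3LYP-D3(BJ)/def2-SVP in the gas phase, unless something else is named, and a barrier is counted from the minimum at the reactant end of the path.

How does the number for this one saddle point differ when another level is put on the same set of geometries? How does the reaction energy come out at each of them? The levels are taken in turn, the geometry's own being the point of departure.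

What does leaving out the dispersion term of the name do? In the calculation, going from B3LYP-D3(BJ)/def2-SVP to B3LYP/def2-SVP//B3LYP-D3(BJ)/def2-SVP, in electronic energy in the gas phase, moves the barrier, counted from the minimum at the reactant end of the path, by 0.1 kcal/mol, which counts as about the same.

What does the next level do? Here going from B3LYP-D3(BJ)/def2-SVP to M06-2X/def2-TZVP//B3LYP-D3(BJ)/def2-SVP, in electronic energy in the gas phase, raises the barrier, counted from the minimum at the reactant end of the path, by 2.9 kcal/mol.

And the remaining level? For this saddle point, going from B3LYP-D3(BJ)/def2-SVP to ωB97M-V/def2-TZVP//B3LYP-D3(BJ)/def2-SVP, in electronic energy in the gas phase, raises the barrier, counted from the minimum at the reactant end of the path, by 2.5 kcal/mol.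

How high, then, are the barriers themselves? Computed in the same order of levels, on the geometries optimised at B3LYP-D3(BJ)/def2-SVP, the saddle point's and those of the minima on both sides, the barrier in electronic energy above the minimum at the reactant end of the path in the gas phase comes to 58.4 kcal/mol at B3LYP-D3(BJ)/def2-SVP, 58.6 kcal/mol at B3LYP/def2-SVP, 61.3 kcal/mol at M06-2X/def2-TZVP and 60.9 kcal/mol at ωB97M-V/def2-TZVP.

What separates the two ends of the path? The geometry's own level yields a reaction energy in electronic energy between the minima at the two ends of the path at B3LYP-D3(BJ)/def2-SVP in the gas phase that comes to 31.1 kcal/mol. The single points then give a reaction energy in electronic energy between the minima at the two ends of the path at B3LYP/def2-SVP//B3LYP-D3(BJ)/def2-SVP in the gas phase that comes to 29.4 kcal/mol. Next comes a reaction energy in electronic energy between the minima at the two ends of the path at M06-2X/def2-TZVP//B3LYP-D3(BJ)/def2-SVP in the gas phase that comes to 28.1 kcal/mol. The list closes with a reaction energy in electronic energy between the minima at the two ends of the path at ωB97M-V/def2-TZVP//B3LYP-D3(BJ)/def2-SVP in the gas phase that comes to 28.2 kcal/mol.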